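`CO/[CH:5]=[CH:1]/[CH:7]=[CH2:8].C[C:6](c1ccco1)=[S:9]>>CO[C@H:5]1[CH:1]=[CH:7][CH2:8][S:9][C@:6]1(C)c1ccco1`

`CC(=O)O/[CH:5]=[CH:1]/[CH:7]=[CH2:8].C[C:6](c1ccco1)=[S:9]>>CC(=O)O[C@@H:5]1[CH:1]=[CH:7][CH2:8][S:9][C@@:6]1(C)c1ccco1`

Read from left to right, both reactions drawn here are of one class: each is a hetero-Diels-Alder reaction of a diene with a thiocarbonyl compound.

The methoxy member and the acetoxy member share one thiocarbonyl partner, `C[C:6](=[S:9])c1ccco1`, in which C6 carries a methyl group and a furan ring and is double-bonded to the sulfur atom S9. They also share the four-carbon chain of the diene, C5, C1, C7 and C8, drawn with double bonds at C5-C1 and C7-C8 and ending in a methylene group at C8. In each reaction two bonds form: C5-C6, between the substituted end of the diene and the thiocarbonyl carbon, and C8-S9, between the methylene end and sulfur. No bond breaks. As drawn, C5-C1, C7-C8 and C6-S9 each drop to a single bond, and C1-C7 rises to a double bond.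

The one change lies in the group on C5. The methoxy member starts from the diene `[CH2:8]=[CH:7]/[CH:1]=[CH:5]/OC`, the acetoxy member from the diene `[CH2:8]=[CH:7]/[CH:1]=[CH:5]/OC(C)=O`. In each, an oxygen atom of the group is bonded directly to C5, so the group stands on an atom that gains a bond. Beyond that oxygen, the methoxy group ends in a methyl group and the acetoxy group in an acetyl group.

The products are `CO[C@H:5]1[CH:1]=[CH:7][CH2:8][S:9][C@:6]1(C)c1ccco1` from the methoxy member and `CC(=O)O[C@@H:5]1[CH:1]=[CH:7][CH2:8][S:9][C@@:6]1(C)c1ccco1` from the acetoxy member. Each contains a six-membered ring of five carbons and one sulfur, with S9 between C6 and C8.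

A gap is called only where it is larger than 1.0 kcal/mol; the geometries come from B3LYP-D3(BJ)/def2-SVP for both kinds of energy, the harmonic frequencies from the same level; the barriers are given at B3LYP-D3(BJ)/def2-SVP, in the gas phase, all of them; the zero of both barriers is the separated molecules; for the free energies every molecule counts as an ideal gas at 1 atm and 298.15 K; from two separated molecules a barrier in free energy also counts the free motion that is lost when the two move as one at the saddle point, which the electronic energy leaves out. The members are compared by their exo transition states, and the endo ones are left out.

In electronic energy the barrier is 7.2 kcal/mol for the methoxy member and 4.0 kcal/mol for the acetoxy member; the acetoxy member's is the lower by 3.2 kcal/mol.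

In free energy, the methoxy member has a barrier of 22.8 kcal/mol and the acetoxy member one of 20.1 kcal/mol: the two lie 2.7 kcal/mol apart, and the acetoxy member has the lower barrier.

Going from electronic energy to free energy, the barrier of the methoxy member moves by +15.6 kcal/mol, that of the acetoxy member by +16.1 kcal/mol; with its sign, as the acetoxy member's barrier less the methoxy member's, the gap reads -3.2 kcal/mol and then -2.7 kcal/mol: a move of 0.5 kcal/mol.

Across 80 counted pairs of 107 reactions in this class, the same change of the kind of energy moves a barrier by 14.8 kcal/mol in the median and a pair's gap by 0.2 kcal/mol, sizes without sign; eight of ten gaps move by 0.6 kcal/mol or less; of the 57 pairs whose gap is called in electronic energy, the order in free energy is the same in 54, the reverse in none and too close to call in 3; the class's count takes in this pair too.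

Should a further pair of this class come up, the gap in free energy is usually found within 0.6 kcal/mol of the gap in electronic energy; the barriers themselves move at least twice as far: 14.8 kcal/mol in the median against 0.2 kcal/mol; these numbers leave aside how near the harmonic treatment comes to the truth.

The gap of this pair moves by 0.5 kcal/mol, which lies within the 0.6 kcal/mol that covers eight cases of ten; the pair's order holds: the acetoxy member has the lower barrier in electronic energy and in free energy.

How often such an estimate holds was counted on some computed cases of the class; for further cases it may hold less often.

On the same geometries the more reliable ωB97M-V/def2-TZVP gives electronic barriers of 13.5 kcal/mol for the methoxy member and 11.5 kcal/mol for the acetoxy member.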